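`C[S@:5]([CH2:6][CH3:7])=[N:2]S(=O)(=O)c1ccc(Cl)cc1`

Notes to self, starting with the groups at the reacting atoms: sulfur S5 carries a methyl group and an ethyl group, joined through its methylene carbon C6, whose neighbour C7 is the terminal methyl carbon holding H7, and nitrogen N2 carries a sulfonyl group bearing a para-chlorophenyl ring. As drawn: `C[S@:5]([CH2:6][CH3:7])=[N:2]S(=O)(=O)c1ccc(Cl)cc1>>[CH2:7]=[CH2:6].C[S:5][NH:2]S(=O)(=O)c1ccc(Cl)cc1`. The step drawn here, read from left to right, is a syn elimination of a sulfilimine over five centres, the nitrogen taking the beta hydrogen, giving an alkene and a sulfenamide. The left side is one molecule, the sulfilimine, drawn with no formal charge on any atom and with a double bond between sulfur and nitrogen. The right side is two molecules: ethene, made up of C6, C7 and their hydrogens, and the sulfenamide, in which S5 holds the methyl group and N2 holds the former H7 and the sulfonyl group. On the product side the new bond is H7-N2. Two bonds are gone, H7-C7 and C6-S5. C7-C6, a single bond on the left, rises to a double bond in ethene. The sulfur-nitrogen bond is drawn single in the sulfenamide. S5 has a stereo mark on the left and none on the right. C7 has three hydrogens on the left, H7 among them, and two in ethene. N2 has no hydrogen on the left, and H7 is its one hydrogen on the right. The level is B3LYP-D3(BJ)/def2-SVP in the gas phase, for geometries and harmonic frequencies too; throughout this class one molecule becomes two; a reaction energy here is the product side's energy less the reactant side's, taken between the separate, relaxed molecules of the two sides. A correction of -3.0 kcal/mol leads from this step's reaction energy of 0.8 kcal/mol in electronic energy to -2.2 kcal/mol with zero-point energy. Zero-point energy is what vibrations hold even at absolute zero; where one molecule splits, some of its vibrations turn into translation and rotation of the two parts, which takes from the product side's zero-point energy. Taking every class together, over 8,144 computed steps in which one molecule becomes two, none larger than 24 non-hydrogen atoms, the corrections centre on a median of -3.8 kcal/mol, with four in five between -5.0 kcal/mol and -2.4 kcal/mol; so a step of no known class is estimated by its electronic reaction energy less 3.8 kcal/mol, with 1.4 kcal/mol as the margin. In this class by itself 39 steps are counted: a median correction of -2.9 kcal/mol, with four in five from -3.1 kcal/mol to -2.3 kcal/mol; this step lies inside that range. For a further step of the class: take 2.9 kcal/mol off its electronic reaction energy to obtain the one with zero-point energy; margin 0.6 kcal/mol, that range's farthest reach from its median; neither margin says how accurate a reaction energy is at this level: each measures the spread of the correction. The coarser rule, worked on this step, gives -3.0 kcal/mol where the calculation has -2.2 kcal/mol: 0.8 kcal/mol apart, inside the coarser rule's margin of 1.4 kcal/mol. With the class's median instead, 0.8 kcal/mol less 2.9 kcal/mol makes -2.1 kcal/mol, 0.1 kcal/mol away from the computed -2.2 kcal/mol, inside the class's margin of 0.6 kcal/mol; of the two the class's rule lands nearer. Oxidised sulfur needs a larger basis than def2-SVP. This step's electronic reaction energy is better taken from ωB97M-V/def2-TZVP, which on the same geometries gives +6.8 kcal/mol. With zero-point energy that makes +3.8 kcal/mol, which is uphill, not downhill.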